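Student: Which bonds are made and broken in `CCOC(=O)[C:8]1=[CH:5][CH2:9][C:3](=[O:2])[C@@H:1]1C>>CCOC(=O)/[C:8]([CH:5]=[CH2:9])=[CH:1]\C.[C-:3]#[O+:2]`, and what is each molecule on the two sides?

Tutor: C9-C3 and C1-C3 are the two bonds that break, and both belong to C3. As drawn, from left to right, this step is a cheletropic loss of carbon monoxide from a cyclic ketone to a diene. On the left stands one molecule, `CCOC(=O)[C:8]1=[CH:5][CH2:9][C:3](=[O:2])[C@@H:1]1C`, a ketone with a five-membered ring. C3 is its carbonyl carbon, joined by a double bond to O2 and by single bonds to C1 and C9. C1 carries a methyl group and one hydrogen, and it is the stereocentre of the drawing. C9 is a methylene carbon with two hydrogens. C5 bears one hydrogen and is joined by a double bond to C8, which carries the ethyl ester group and is bonded to C1. On the right stand two molecules. One is carbon monoxide, `[C-:3]#[O+:2]`, made up of C3 and O2, drawn with a triple bond, a negative formal charge on C3 and a positive one on O2. The other is the open-chain diene `[CH2:9]=[CH:5]/[C:8](=[CH:1]/C)C(=O)OCC`. In it, C9-C5 rises to a double bond, C8-C1 rises to a double bond, and C5-C8 drops to a single bond. No drawn bond joins two atoms that stand apart on the left.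

Reaction energies are differences between the separate, relaxed molecules of the two sides; the geometries come from B3LYP-D3(BJ)/def2-SVP and stay the same at both levels; the energies are electronic, in the gas phase. From B3LYP/def2-SVP to B3LYP-D3(BJ)/def2-SVP this step's reaction energy goes from 29.2 kcal/mol to 32.7 kcal/mol: the reaction energy shifts by +3.5 kcal/mol. Over 454 counted steps of this class, the shift has a median of +3.7 kcal/mol, eight of ten from +2.7 kcal/mol to +4.2 kcal/mol; among those counted, this step lies inside that span. With a further step of this class in hand, add 3.7 kcal/mol to the value at B3LYP/def2-SVP, and the result estimates that step's reaction energy at B3LYP-D3(BJ)/def2-SVP, give or take 1.0 kcal/mol, that span's farthest reach from its median; the margin is on the shift between the two levels alone, not on how accurate either level is. For this step the rule yields 29.2 kcal/mol plus 3.7 kcal/mol, that is 32.9 kcal/mol, against 32.7 kcal/mol at B3LYP-D3(BJ)/def2-SVP; the two values lie 0.2 kcal/mol apart, inside the margin.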